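`[CH:2]#[N+:6][S-:4].C[C:3](C)=[CH:9]c1ncco1>>C[C:3]1(C)[CH:2]=[N:6][S:4][C@@H:9]1c1ncco1`

`N#CC[C:2]#[N+:6][S-:4].C[C:3](C)=[CH:9]c1ncco1>>C[C:3]1(C)[C:2](CC#N)=[N:6][S:4][C@@H:9]1c1ncco1`

Read from left to right, both reactions drawn here are of one class: each is a 1,3-dipolar cycloaddition of a nitrile sulfide to an alkene.

The single change between the two structures sits on C2, the carbon end of the nitrile sulfide: the hydrogen member carries a hydrogen there, and the cyanomethyl member carries a cyanomethyl group, a methylene joined to a cyano group. That group stands directly on an atom that gains a bond. Everything else in the drawings is shared. The nitrile sulfide is a three-atom chain of C2, N6 and S4, with a formal plus charge on N6 and a formal minus charge on S4. The alkene is the same molecule in both reactions: C3 bears two methyl groups and is double-bonded to C9, which bears one hydrogen and an oxazole ring, a five-membered ring with one nitrogen and one oxygen. The oxazole is joined to C9 through the ring carbon between those two heteroatoms. As drawn, two bonds form: C2-C3 and S4-C9. No bond breaks. C3-C9 drops to a single bond, and C2-N6, drawn triple in the nitrile sulfide, is drawn double in the product. The new ring runs through C3, C2, N6, S4 and C9. The product ring has five members. Each product is an isothiazoline, with sulfur bonded to nitrogen in the ring, the two methyl groups on C3 and the oxazole on C9, which is drawn as a stereocentre.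

Every barrier below is an electronic energy in the gas phase; both levels use one set of geometries, optimised at B3LYP-D3(BJ)/def2-SVP; for either member a barrier is the height above the separated molecules; a gap is called only where it is larger than 1.0 kcal/mol.

At B3LYP-D3(BJ)/def2-SVP one finds a barrier of 5.7 kcal/mol for the hydrogen member and of 3.4 kcal/mol for the cyanomethyl member; the cyanomethyl member's is the lower by 2.3 kcal/mol.

At ωB97M-V/def2-TZVP the calculation gives 11.4 kcal/mol for the hydrogen member and 9.1 kcal/mol for the cyanomethyl member: the two lie 2.3 kcal/mol apart, and the cyanomethyl member has the lower barrier.

Between B3LYP-D3(BJ)/def2-SVP and ωB97M-V/def2-TZVP the two barriers move by +5.7 kcal/mol (the hydrogen member) and +5.7 kcal/mol (the cyanomethyl member); the gap, the cyanomethyl member's barrier less the hydrogen member's, stays at -2.3 kcal/mol: unchanged to the tenth.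

With 522 pairs of 364 reactions of this class counted, the same change of level moves a barrier by 5.1 kcal/mol in the median and a pair's gap by 0.4 kcal/mol, sizes without sign; eight of ten gaps move by 0.8 kcal/mol or less; 284 of the pairs have a gap that is called at B3LYP-D3(BJ)/def2-SVP: at ωB97M-V/def2-TZVP the order is kept in 243 of these, turned round in none and too close to call in 41; the count takes in this pair too.

For a further pair of this class, the gap at ωB97M-V/def2-TZVP is estimated as the gap at B3LYP-D3(BJ)/def2-SVP, plus or minus 0.8 kcal/mol in eight cases of ten; a single barrier is another matter: its median move, 5.1 kcal/mol, is at least twice the gap's, 0.4 kcal/mol; how true either level is lies outside these numbers.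

This pair's own move of the gap, 0.0 kcal/mol, lies within the 0.8 kcal/mol that covers eight cases of ten; and the order stands: the lower barrier is the cyanomethyl member's at B3LYP-D3(BJ)/def2-SVP and at ωB97M-V/def2-TZVP.

How often such an estimate holds was counted on some computed cases of the class; for further cases it may hold less often.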